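`CC(=O)O/[CH:1]=[CH:2]/[CH:3]=[CH2:8].O=C[C:5](F)=[CH2:6]`

What does exchanging the methyl group on C1 of the diene for an acetoxy group do to the barrier of this cycloaddition and to its transition state?

The acetoxy member is drawn as `CC(=O)O/[CH:1]=[CH:2]/[CH:3]=[CH2:8].O=C[C:5](F)=[CH2:6]>>CC(=O)O[C@@H:1]1[CH:2]=[CH:3][CH2:8][C@:5](F)(C=O)[CH2:6]1` and the methyl member as `C/[CH:1]=[CH:2]/[CH:3]=[CH2:8].O=C[C:5](F)=[CH2:6]>>C[C@@H:1]1[CH:2]=[CH:3][CH2:8][C@:5](F)(C=O)[CH2:6]1`. The diene of the acetoxy member is `[CH2:8]=[CH:3]/[CH:2]=[CH:1]/OC(C)=O`, that of the methyl member `[CH2:8]=[CH:3]/[CH:2]=[CH:1]/C`, and in both the chain runs C1, C2, C3, C8, with C8 as a methylene end. The partner in both is `[CH2:6]=[C:5](F)C=O`, in which C5 bears a fluorine and a formyl group and C6 is a methylene end. The varied group sits directly on C1, an atom that gains a bond, attached through oxygen in the acetoxy member and through carbon in the methyl member. Two bonds form, C8-C5 and C1-C6, and a six-membered ring closes. C3-C2 rises to a double bond, while C2-C1, C8-C3 and C5-C6 each drops to a single bond.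

The forecaster reasoned that the methyl group would be a mild donor. The forecaster argued that the acetoxy group would donate more strongly through an oxygen lone pair conjugated with the diene, even though the ester carbonyl would drain part of that pair. The forecaster expected charge to pass more easily to the fluorinated aldehyde from the oxygen-substituted diene, and the barrier of the acetoxy member should then be the lower one. The forecaster reasoned that the pairing of C1 with C6 would be regiochemically mismatched for both members, and it expected the advantage of the acetoxy member to be attenuated rather than large.

What follows is electronic energy at ωB97M-V/def2-TZVP on geometries from B3LYP-D3(BJ)/def2-SVP in the gas phase, with each barrier counted from the separated molecules, wherever nothing else is named. The blind forecast that the acetoxy member would have the lower barrier holds: the barrier in electronic energy above the separated molecules at ωB97M-V/def2-TZVP//B3LYP-D3(BJ)/def2-SVP in the gas phase for the methyl member, 17.4 kcal/mol, is higher than that for the acetoxy member, 16.3 kcal/mol. Concerning the size of the gap, the blind forecast of 1.2 kcal/mol for the gap by which the acetoxy member would lie below the other, both barriers taken in electronic energy above the separated molecules at ωB97M-V/def2-TZVP//B3LYP-D3(BJ)/def2-SVP in the gas phase, came out 0.1 kcal/mol too large, which counts as a hit. In the calculation, the barrier in electronic energy above the separated molecules at ωB97M-V/def2-TZVP//B3LYP-D3(BJ)/def2-SVP in the gas phase of the acetoxy member lies 1.1 kcal/mol below that of the methyl member.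

The calculation describes the acetoxy transition state as endo and the methyl transition state as endo, each with the formyl carbonyl s-cis to the reacting C5-C6 double bond. The group was changed on C1. The bond to ask about now is C1-C6, set beside C8-C5. Bond orders are Wiberg bond orders in the IAO basis, at B3LYP-D3(BJ)/def2-SVP. At the transition state of the acetoxy member, C8-C5 is less advanced than C1-C6. Turning to the other diene, C1-C6 is further along than C8-C5 at the transition state of the methyl member. Set member against member, the two members are about the same in the mean share of their change in bond order that the two forming bonds have made, the share of its change in bond order that C8-C5 has made and the share of its change in bond order that C1-C6 has made, all at the transition state. On how evenly the bonds change, the synchronicity at the transition state of the acetoxy member, 0.74, is larger than that at the transition state of the methyl member, 0.68. As for the place of the saddle point on the path, the transition state is early in both members. For the whole step, the reaction energy in electronic energy between the separate, relaxed molecules of the two sides at ωB97M-V/def2-TZVP//B3LYP-D3(BJ)/def2-SVP in the gas phase for the methyl member, -48.0 kcal/mol, and that for the acetoxy member, -49.0 kcal/mol, are about the same.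

One further pair of barriers remains. The acetoxy member has a 9.3 kcal/mol barrier in electronic energy above the separated molecules at B3LYP-D3(BJ)/def2-SVP in the gas phase for the acetoxy member, and the methyl member has a 10.3 kcal/mol barrier in electronic energy above the separated molecules at B3LYP-D3(BJ)/def2-SVP in the gas phase for the methyl member.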